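Student: Here is `[H]/N=[CH:5]/C.C[C:9](C)=[NH:4]>>[H]/N=[C:5](/C)[NH:4][CH:9](C)C`: how far does the barrier of this step depend on which of two calculations I take, and what do I allow for on a next step of its kind?

Tutor: The bonds to make are C9-H5 and N4-C5, the bond to break is C5-H5, and C9-N4 drops to a single bond. The steps classed with this one are steps that start from two molecules, taken from a public data set and computed anew; they share one pattern of bonds with it: a carbon-hydrogen bond forms, a carbon-nitrogen bond forms, a carbon-hydrogen bond breaks and a carbon-nitrogen double bond becomes a single bond. Membership goes by the changing bonds and by which of them share an atom, not by what else the molecules bear; the largest member has 9 non-hydrogen atoms. One molecule, `[H]/N=[CH:5]/C`, is the imine of acetaldehyde: C5 bears a methyl group, the hydrogen H5 and a double bond to an imine nitrogen that carries its own hydrogen. The other, `C[C:9](C)=[NH:4]`, is the imine of acetone: C9 bears two methyl groups and a double bond to N4, and N4 carries one hydrogen. At the saddle point C5, H5, C9 and N4 make up a ring of four atoms. The product, `[H]/N=[C:5](/C)[NH:4][CH:9](C)C`, is an amidine: C5 now bears the methyl group, the doubly bonded imine nitrogen and N4; C9 bears the former H5, two methyl groups and N4; N4 bears C5, C9 and one hydrogen.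

On geometries from B3LYP-D3(BJ)/def2-SVP throughout: electronic energies in the gas phase, with barriers from the separated molecules. This step's barrier reads 74.4 kcal/mol at B3LYP/def2-SVP and 68.6 kcal/mol at B3LYP-D3(BJ)/def2-SVP, a move by -5.8 kcal/mol. Of its class 32 steps are computed alike: for them that move has a median of -4.7 kcal/mol, and eight of ten lie between -5.8 kcal/mol and -3.5 kcal/mol: this step lies at the lower edge of that span. A next step of this class computed alike: its barrier at B3LYP/def2-SVP plus the class's median, give or take 1.2 kcal/mol, is what to expect at B3LYP-D3(BJ)/def2-SVP: it held in eight of ten or more of these steps. This step's own barriers, 74.4 kcal/mol at B3LYP/def2-SVP and 68.6 kcal/mol at B3LYP-D3(BJ)/def2-SVP, differ by 5.8 kcal/mol; adding the median gives 69.7 kcal/mol and leaves 1.1 kcal/mol: within the allowance. This step is one of the 32 steps counted.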